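I start from the drawing: `CN(C)C(=O)[CH:4]=[N+:1]=[N-:2].c1coc(C[C:3]#[CH:7])n1>>CN(C)C(=O)[C@H:4]1[N:1]=[N:2][CH:7]=[C:3]1Cc1ncco1`. C4 carries one hydrogen and the dimethylamide group, joined through its carbonyl carbon. N1 stands next to C4, and N2 sits at the end of the diazo unit. On the other molecule, C7 is the terminal alkyne carbon with its hydrogen. C3 is its neighbour, and C3 carries the methylene group that leads to the oxazole ring.

Now the bonds. Two bonds form: C4-C3 and N2-C7. C4-N1 drops to a single bond. C3-C7 is triple on the left and double on the right. The product holds a five-membered ring of C4, N1, N2, C7 and C3.

As drawn, from left to right, this step is a 1,3-dipolar cycloaddition of a diazo compound to an alkyne.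

I fix the geometry next. The saddle point and the minima on both sides were optimised at B3LYP-D3(BJ)/def2-SVP, and every other level here is a single point on those structures. At the saddle point the reacting atoms form a ring of five atoms, and the carbonyl group on C4 is s-trans.

Two questions stay open. How high is the barrier, and how far does that number differ from level to level?

I need a convention before any energy: unless the sentence names something else, read every energy as electronic energy at B3LYP-D3(BJ)/def2-SVP in the gas phase and every barrier as measured from the separated molecules. The calculation finds a barrier that comes to 12.2 kcal/mol above the separated molecules, in electronic energy at B3LYP-D3(BJ)/def2-SVP in the gas phase. Across the whole step I have a reaction energy that comes to -55.4 kcal/mol between the separate, relaxed molecules of the two sides, in electronic energy at B3LYP-D3(BJ)/def2-SVP in the gas phase.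

I keep the structures and change the level. I begin with the level that shares the stem of the functional's name and has another basis set. It brings a barrier that comes to 20.0 kcal/mol above the separated molecules, in electronic energy at B3LYP/6-31G(d)//B3LYP-D3(BJ)/def2-SVP in the gas phase. For the whole step I note a reaction energy that comes to -50.0 kcal/mol between the separate, relaxed molecules of the two sides, in electronic energy at B3LYP/6-31G(d)//B3LYP-D3(BJ)/def2-SVP in the gas phase. Set against B3LYP-D3(BJ)/def2-SVP, B3LYP/6-31G(d)//B3LYP-D3(BJ)/def2-SVP raises the barrier, counted from the separated molecules, by 7.8 kcal/mol; both barriers are in electronic energy in the gas phase.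

Next I keep the basis set of the geometry's level and take another functional. This one brings a barrier that comes to 11.8 kcal/mol above the separated molecules, in electronic energy at PBE0-D3(BJ)/def2-SVP//B3LYP-D3(BJ)/def2-SVP in the gas phase. For the whole step I note a reaction energy that comes to -63.8 kcal/mol between the separate, relaxed molecules of the two sides, in electronic energy at PBE0-D3(BJ)/def2-SVP//B3LYP-D3(BJ)/def2-SVP in the gas phase. Set against B3LYP-D3(BJ)/def2-SVP, PBE0-D3(BJ)/def2-SVP//B3LYP-D3(BJ)/def2-SVP moves the barrier, counted from the separated molecules, by 0.4 kcal/mol: the two values count as about the same; both barriers are in electronic energy in the gas phase.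

Two levels remain, and they share one basis set. I take the first of them. Here I find a barrier that comes to 19.5 kcal/mol above the separated molecules, in electronic energy at ωB97M-V/def2-TZVP//B3LYP-D3(BJ)/def2-SVP in the gas phase. The two ends of the step stand at a reaction energy that comes to -54.8 kcal/mol between the separate, relaxed molecules of the two sides, in electronic energy at ωB97M-V/def2-TZVP//B3LYP-D3(BJ)/def2-SVP in the gas phase. Set against B3LYP-D3(BJ)/def2-SVP, ωB97M-V/def2-TZVP//B3LYP-D3(BJ)/def2-SVP raises the barrier, counted from the separated molecules, by 7.3 kcal/mol; both barriers are in electronic energy in the gas phase.

Now the last one. I read a barrier that comes to 21.7 kcal/mol above the separated molecules, in electronic energy at ωB97X-D/def2-TZVP//B3LYP-D3(BJ)/def2-SVP in the gas phase. The two ends of the step stand at a reaction energy that comes to -53.2 kcal/mol between the separate, relaxed molecules of the two sides, in electronic energy at ωB97X-D/def2-TZVP//B3LYP-D3(BJ)/def2-SVP in the gas phase. Set against B3LYP-D3(BJ)/def2-SVP, ωB97X-D/def2-TZVP//B3LYP-D3(BJ)/def2-SVP raises the barrier, counted from the separated molecules, by 9.5 kcal/mol; both barriers are in electronic energy in the gas phase.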